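Look with me at the bonds that have to change in `CCC[C@H:1]([CH3:9])[O:3][CH:2]=[O:4]`. C1-O3 breaks, H9-C9 breaks, and H9-O4 forms. The products are the alkene `CCC[CH:1]=[CH2:9]` and the acid `[O:3]=[CH:2][OH:4]`. Read the drawn structures on both sides and you see the rest of the bookkeeping. C9-C1 rises to a double bond. O3-C2 rises to a double bond. C2-O4 drops to a single bond.

Which atoms take part? Count them round: C1, O3, C2, O4, H9, C9, and back to C1. At the transition state the reacting atoms form a ring of six atoms. The propyl chain on C1 is a bystander in this list; none of its bonds change.

Now you want to ask how high the barrier is. Stop there for a moment. High above what, and by which method? One saddle point can carry several numbers, and each of them needs its label. Here is the convention for this talk: what follows is electronic energy at ωB97M-V/def2-TZVP on geometries from B3LYP-D3(BJ)/def2-SVP in the gas phase wherever nothing else is named, with each barrier counted from the reactant at its lowest located minimum.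

With that settled, the climb to the six-membered saddle point comes out as a barrier of 50.2 kcal/mol in electronic energy above the reactant at its lowest located minimum at ωB97M-V/def2-TZVP//B3LYP-D3(BJ)/def2-SVP in the gas phase.

Is there another starting point? Follow the path back from the saddle point and you land in a minimum of its own. For it the calculation finds a barrier of 47.9 kcal/mol in electronic energy above the minimum at the reactant end of the path at ωB97M-V/def2-TZVP//B3LYP-D3(BJ)/def2-SVP in the gas phase. Same saddle point, two starting points, two numbers.

What happens if the method is changed and the geometries are kept? You have five answers to set side by side: with the saddle point and the minima on both sides kept as optimised at B3LYP-D3(BJ)/def2-SVP, the barrier in electronic energy above the reactant at its lowest located minimum in the gas phase comes to 46.6 kcal/mol at B3LYP-D3(BJ)/def2-SVP, 48.6 kcal/mol at B3LYP-D3(BJ)/6-31G(d), 47.3 kcal/mol at PBE0-D3(BJ)/def2-TZVP, 49.6 kcal/mol at ωB97X-D/6-311+G(d,p) and 50.2 kcal/mol at ωB97M-V/def2-TZVP.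

You can also quote each one as a shift against the method that made the geometries. Set against B3LYP-D3(BJ)/def2-SVP, B3LYP-D3(BJ)/6-31G(d)//B3LYP-D3(BJ)/def2-SVP raises the barrier, counted from the reactant at its lowest located minimum, by 2.0 kcal/mol, both in electronic energy in the gas phase. Set against B3LYP-D3(BJ)/def2-SVP, PBE0-D3(BJ)/def2-TZVP//B3LYP-D3(BJ)/def2-SVP moves the barrier, counted from the reactant at its lowest located minimum, by 0.7 kcal/mol, which counts as about the same, both in electronic energy in the gas phase. Set against B3LYP-D3(BJ)/def2-SVP, ωB97X-D/6-311+G(d,p)//B3LYP-D3(BJ)/def2-SVP raises the barrier, counted from the reactant at its lowest located minimum, by 3.0 kcal/mol, both in electronic energy in the gas phase.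

That leaves the surroundings. What does a continuum model do to this number? Take acetonitrile to begin with, in two models. Going from the gas phase to a conductor-like polarizable continuum model of acetonitrile at B3LYP-D3(BJ)/def2-SVP, in electronic energy, lowers the barrier, counted from the reactant at its lowest located minimum, by 1.1 kcal/mol. Going from the gas phase to the SMD (solvation model based on density) continuum model of acetonitrile at B3LYP-D3(BJ)/def2-SVP, in electronic energy, moves the barrier, counted from the reactant at its lowest located minimum, by 0.8 kcal/mol, which counts as about the same.

And toluene, again in two models? Going from the gas phase to a conductor-like polarizable continuum model of toluene at B3LYP-D3(BJ)/def2-SVP, in electronic energy, moves the barrier, counted from the reactant at its lowest located minimum, by 0.6 kcal/mol, which counts as about the same. Going from the gas phase to the SMD (solvation model based on density) continuum model of toluene at B3LYP-D3(BJ)/def2-SVP, in electronic energy, moves the barrier, counted from the reactant at its lowest located minimum, by 0.4 kcal/mol, which counts as about the same.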